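I look at the groups before anything else. `Br[C:2]#[N+:4][O-:8]` carries a bromine on C2, and C2 is bonded to N4, which carries O8. `C[C:5](C)=[CH:6]c1ccccc1Cl` has two methyl groups on C5. C6 holds one hydrogen and a benzene ring with an ortho chlorine. I write the whole step out: `Br[C:2]#[N+:4][O-:8].C[C:5](C)=[CH:6]c1ccccc1Cl>>C[C:5]1(C)[C:2](Br)=[N:4][O:8][C@@H:6]1c1ccccc1Cl`.

I read the changes off the drawing. C2-C5 is a new bond. O8-C6 is a new bond. C5-C6 drops to a single bond. C2-N4 drops to a double bond. The product ring has five atoms: C5, C2, N4, O8 and C6. The bromine stays on C2.

As drawn, from left to right, this step is a 1,3-dipolar cycloaddition of a nitrile oxide to an alkene.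

How high is the climb? I start with what a forecaster made of the structures. The forecaster reasoned that the bromine would make the dipole reactive. It reasoned that C2 meeting the fully substituted C5 would be the harder pairing. It thought that the ortho-chloro ring would add hindrance near the forming carbon-oxygen bond. The forecaster argued that a trisubstituted alkene should react slower than a terminal one. It concluded that the barrier should lie above that of a simple monosubstituted alkene.

What about the energy released? The forecaster reasoned that two pi bonds would be traded for two sigma bonds. It expected a strongly exothermic step. It thought that the new quaternary carbon would temper that gain slightly.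

Now I need an energy. Unless something else is named, barriers are counted from the separated molecules and given in electronic energy, in the gas phase, at ωB97M-V/def2-TZVP//B3LYP-D3(BJ)/def2-SVP. The calculation gives a 12.8 kcal/mol barrier at ωB97M-V/def2-TZVP//B3LYP-D3(BJ)/def2-SVP in the gas phase, in electronic energy, above the separated molecules. On the climb itself, the blind forecast of 15.0 kcal/mol for the barrier in electronic energy above the separated molecules at ωB97M-V/def2-TZVP//B3LYP-D3(BJ)/def2-SVP in the gas phase was 2.2 kcal/mol too high.

I keep the structures and change only the method. One set of structures, the saddle point and the minima on both sides as optimised at B3LYP-D3(BJ)/def2-SVP, gives a barrier in electronic energy above the separated molecules in the gas phase of 6.8 kcal/mol at B3LYP-D3(BJ)/def2-SVP, 9.0 kcal/mol at B3LYP-D3(BJ)/def2-TZVP, 12.0 kcal/mol at M06-2X/6-31G(d), 10.2 kcal/mol at PBE0-D3(BJ)/def2-TZVP and 12.8 kcal/mol at ωB97M-V/def2-TZVP. I take the shifts one at a time. In electronic energy in the gas phase, the change from B3LYP-D3(BJ)/def2-SVP to B3LYP-D3(BJ)/def2-TZVP//B3LYP-D3(BJ)/def2-SVP raises the barrier, counted from the separated molecules, by 2.2 kcal/mol. Next, in electronic energy in the gas phase, the change from B3LYP-D3(BJ)/def2-SVP to PBE0-D3(BJ)/def2-TZVP//B3LYP-D3(BJ)/def2-SVP raises the barrier, counted from the separated molecules, by 3.4 kcal/mol. Then, in electronic energy in the gas phase, the change from B3LYP-D3(BJ)/def2-SVP to M06-2X/6-31G(d)//B3LYP-D3(BJ)/def2-SVP raises the barrier, counted from the separated molecules, by 5.2 kcal/mol.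

I follow the step on to the product. The path ends with a reaction energy of -54.3 kcal/mol at ωB97M-V/def2-TZVP//B3LYP-D3(BJ)/def2-SVP in the gas phase, in electronic energy, between the minima at the two ends of the path. The geometry's own method gives a reaction energy of -44.8 kcal/mol at B3LYP-D3(BJ)/def2-SVP in the gas phase, in electronic energy, between the minima at the two ends of the path. The separate molecules give a reaction energy of -58.4 kcal/mol at ωB97M-V/def2-TZVP//B3LYP-D3(BJ)/def2-SVP in the gas phase, in electronic energy, between the separate, relaxed molecules of the two sides. The blind forecast of -46.0 kcal/mol for the reaction energy in electronic energy between the separate, relaxed molecules of the two sides at ωB97M-V/def2-TZVP//B3LYP-D3(BJ)/def2-SVP in the gas phase was 12.4 kcal/mol too high.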